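In the reaction as drawn, `CC(=O)[C-:9]([N+:4](c1c(F)c(F)c(F)c(F)c1F)=[CH2:2])[C:6](C)=[O:8]>>CC(=O)[C:9]1=[C:6](C)[O:8][CH2:2][N:4]1c1c(F)c(F)c(F)c(F)c1F`, the carbon C9 carries a formal negative charge, two acetyl groups and a bond to N4, which carries a formal positive charge. The carbonyl carbon of one acetyl group is C6, with a methyl group on it, and its oxygen is O8. The other acetyl group is attached to C9 through its own carbonyl carbon. N4 bears a pentafluorophenyl group and a double bond to C2, a methylene end with two hydrogens. C2 and O8 stand at the two ends of the chain C2, N4, C9, C6, O8 and share no bond on the reactant side.

The step drawn here, read from left to right, is a ring closure of an acyl azomethine ylide to a 4-oxazoline.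

The new bond on the product side is C2-O8, between the methylene carbon and the carbonyl oxygen. No bond breaks as drawn. C9-C6 rises to a double bond, N4-C2 drops to a single bond, and C6-O8 drops to a single bond. The product is a neutral molecule with a five-membered ring that holds one oxygen atom and one nitrogen atom. In that ring, C2 stands between O8 and N4, C9 bears the second acetyl group, C6 bears the methyl group, and N4 bears the pentafluorophenyl group.

The geometries come from B3LYP-D3(BJ)/def2-SVP and stay the same at both levels; a reaction energy is the difference between the reactant and the product, each at its lowest located minimum; all energies are electronic energies in the gas phase. This step's reaction energy is -18.8 kcal/mol at B3LYP/def2-SVP and -17.9 kcal/mol at B3LYP-D3(BJ)/def2-SVP, a shift of +0.9 kcal/mol. Over 55 counted steps of this class, the median shift is +1.0 kcal/mol, with eight of ten between +0.4 kcal/mol and +1.7 kcal/mol; among those counted, this step lies inside that span. For a further step of this class, add 1.0 kcal/mol to the value at B3LYP/def2-SVP, and the result estimates that step's reaction energy at B3LYP-D3(BJ)/def2-SVP, usually to within 0.7 kcal/mol, as far as that span reaches from the median; it is the shift's spread that the margin measures: how near either level comes to the true value is another matter; in this class the margin exceeds half of the median shift (0.7 kcal/mol against 1.0 kcal/mol): eight of ten counted steps shift the same way, by anything from +0.4 kcal/mol to +1.7 kcal/mol, so the rule gives the direction rather than the size. For this step the rule yields -18.8 kcal/mol plus 1.0 kcal/mol, that is -17.8 kcal/mol, against -17.9 kcal/mol at B3LYP-D3(BJ)/def2-SVP; the difference, 0.1 kcal/mol, is inside the margin; without the median shift the two values lie 0.9 kcal/mol apart.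

How often such an estimate holds was counted on some computed cases of the class; for further cases it may hold less often.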